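Student: How close can somebody come to the barrier and the transition-state geometry of this ring closure from the drawn structures alone?

The forecaster thought at once of a cycloaddition in which both new bonds would form in one event. Here is the reaction it looked at: `Br[C:7]([CH:6]=[CH2:8])=[CH2:2].FC(F)(F)[CH:9]=[O:4]>>FC(F)(F)[C@@H:9]1[CH2:2][C:7](Br)=[CH:6][CH2:8][O:4]1`. To settle the names, partner A is `[CH2:8]=[CH:6][C:7](=[CH2:2])Br`, which bears C2, C6, C7 and C8, and partner B is `[O:4]=[CH:9]C(F)(F)F`, which bears O4 and C9. As drawn, the bromine sits on C7, an inner carbon of the four-carbon chain, and the trifluoromethyl group sits on C9. C2-C9 forms and C8-O4 forms, so a six-membered ring with one oxygen results.

The forecaster reasoned that the trifluoromethyl group would pull density away from C9. It expected the carbon end of the carbonyl group to be the more electrophilic end, and it expected the carbon-carbon contact to carry the main bonding interaction. The carbon-carbon bond should therefore be the more developed one at the saddle point, while the carbon-oxygen bond was expected to remain long. The forecaster argued that the oxygen end would engage only once the carbon end had committed. On the barrier, the forecaster reasoned that an uncatalysed addition of a carbonyl group to a simple diene would cost a good deal even with this aldehyde. It expected a further entropic penalty from bringing two molecules into one, and it thought that the bromine would help the diene only slightly. The forecaster judged that bonding would be partly developed at one site and hardly at the other, so it expected a central transition state.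

Now to the calculation, beginning with geometry. The reacting atoms form a ring of six atoms at the exo saddle point, which has a single imaginary frequency of 480i cm-1. The optimised structure has C2-C9 measuring 2.06 Å at the transition state. On that carbon-carbon distance, the forecast of 2.05 Å for C2-C9 came out 0.01 Å too short, which counts as a hit. Across the ring we find C8-O4 measuring 2.12 Å. The forecast of 2.45 Å for C8-O4 came out 0.33 Å too long.

Lengths alone leave open how much bonding there is. A word on definitions: the bond orders are of Wiberg's kind, in the IAO basis and the charges are IAO charges, at B3LYP-D3(BJ)/def2-SVP. By that count, C2-C9 has covered 46% of the way to its product bond order at the transition state, and C8-O4 has covered 30% of the way to its product bond order. Over both, on average the two forming bonds stand at 38% of their change in bond order. As to where the saddle point lies along the way, the blind forecast that the transition state would be central does not hold: this is an early transition state.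

The electron flow between the molecules can be followed too: partner A has given up 0.26 e of charge at the transition state.

That leaves the energy. The convention comes once: what follows is free energy (low modes after Grimme, 1 atm) at ωB97M-V/def2-TZVP on geometries from B3LYP-D3(BJ)/def2-SVP in the gas phase wherever nothing else is named, with each barrier counted from the separated molecules. The ring closure has a -17.0 kcal/mol reaction energy in free energy (low modes after Grimme, 1 atm) between the separate, relaxed molecules of the two sides at ωB97M-V/def2-TZVP//B3LYP-D3(BJ)/def2-SVP in the gas phase. The geometry's own method yields a barrier in free energy (low modes after Grimme, 1 atm) above the separated molecules at B3LYP-D3(BJ)/def2-SVP in the gas phase that comes to 27.1 kcal/mol. The reference method arrives at a barrier in free energy (low modes after Grimme, 1 atm) above the separated molecules at ωB97M-V/def2-TZVP//B3LYP-D3(BJ)/def2-SVP in the gas phase that comes to 33.3 kcal/mol. Set against that figure, the blind forecast of 28.0 kcal/mol for the barrier in free energy (low modes after Grimme, 1 atm) above the separated molecules at ωB97M-V/def2-TZVP//B3LYP-D3(BJ)/def2-SVP in the gas phase came out 5.3 kcal/mol too low.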